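`CC(=O)[C:7]#[N+:5][O-:2].CC(=O)[C:9]#[CH:4]`

An acetyl group sits on C7 of the nitrile oxide `CC(=O)[C:7]#[N+:5][O-:2]`. C7 is triply bonded to N5, which carries the positive formal charge, and N5 is bonded to O2, which carries the negative one. A second acetyl group sits on C9 of the alkyne `CC(=O)[C:9]#[CH:4]`, and C4, the other end of that triple bond, bears one hydrogen. The product is `CC(=O)[c:7]1[n:5][o:2][cH:4][c:9]1C(C)=O`. As drawn, from left to right, this step is a 1,3-dipolar cycloaddition of a nitrile oxide to an alkyne.

Which bonds are new on the product side? C7-C9 forms between the two carbons that bear the acetyl groups. O2-C4 forms between the oxygen of the nitrile oxide and the hydrogen-bearing end of the alkyne. The product holds a five-membered ring, in the order C7, N5, O2, C4, C9.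

Which bonds are gone? As drawn, every pair of atoms bonded on the left stays bonded on the right. The product has neither of the two triple bonds: the carbon-nitrogen pair of the nitrile oxide and the two carbons of the alkyne are each joined by a ring bond.

What sits on the ring of the product? The acetyl groups stand on the neighbouring ring carbons C7 and C9, and the hydrogen stands on C4. N5 and O2 are neighbours in the ring and carry no formal charge.

The comparison is of electronic energies in the gas phase; both levels are run on one set of geometries, from B3LYP-D3(BJ)/def2-SVP; reaction energies are differences between the separate, relaxed molecules of the two sides. This step's reaction energy reads -85.3 kcal/mol at M06-2X/def2-TZVP and -88.8 kcal/mol at ωB97M-V/def2-TZVP: a shift of -3.5 kcal/mol. For this class (231 counted steps), the median shift is -4.8 kcal/mol and eight of ten fall between -5.4 kcal/mol and -3.9 kcal/mol; this step, one of those counted, lies over that span. For a further step of this class, take 4.8 kcal/mol off the value at M06-2X/def2-TZVP, and the result estimates its reaction energy at ωB97M-V/def2-TZVP, usually to within 0.9 kcal/mol, as far as that span reaches from the median; it is the shift's spread that the margin measures: how near either level comes to the true value is another matter. Applied to this step, the rule turns -85.3 kcal/mol into -90.1 kcal/mol (less 4.8 kcal/mol), where ωB97M-V/def2-TZVP gives -88.8 kcal/mol, 1.3 kcal/mol away, outside the margin.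

How often such an estimate holds was counted on some computed cases of the class; for further cases it may hold less often.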